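`C=C/[CH:3]=[C:1](OC(C)C)\[CH:8]=[CH:5]/[CH3:2]>>C=C[CH2:3]/[C:1](OC(C)C)=[CH:8]\[CH:5]=[CH2:2]`

`C=C/[CH:3]=[C:1](CC)\[CH:8]=[CH:5]/[CH3:2]>>C=C[CH2:3]/[C:1](CC)=[CH:8]\[CH:5]=[CH2:2]`

As drawn, from left to right, either reaction is a [1,5]-sigmatropic hydrogen shift.

Same in both: an open chain of seven carbons with three carbon-carbon double bonds. Reading along it, a vinyl group sits on C3, C3 is double-bonded to C1, C1 is singly bonded to C8, C8 is double-bonded to C5, C5 is singly bonded to C2, and C2 is a methyl carbon carrying H2. The drawn change is also shared: C2-H2 breaks and H2-C3 forms, so H2 passes from one end of the stretch C2, C5, C8, C1, C3 to the other. Along that stretch, C5-C8 drops to a single bond, C1-C3 drops to a single bond, C2-C5 rises to a double bond and C8-C1 rises to a double bond. The one group that differs stands on C1: the isopropoxy member has an isopropyl group joined through oxygen, and the ethyl member has an ethyl group joined through carbon. C1 forms and breaks no bond to H2; it is directly bonded to C3, the carbon that takes up H2. Each product has a diene running from C1 to a methylene end at C2, with the varied group still on C1, and C3 is a methylene carbon linking C1 to the vinyl group.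

The two barriers have the same kind of zero: the reactant at its lowest located minimum; the energies at both levels rest on the geometries optimised at B3LYP-D3(BJ)/def2-SVP; all barriers here are electronic energies in the gas phase; two barriers that lie 1.0 kcal/mol or less apart count as too close to call.

The isopropoxy member comes to a barrier of 39.1 kcal/mol at B3LYP-D3(BJ)/def2-SVP, the ethyl member to one of 37.6 kcal/mol, a gap of 1.5 kcal/mol with the ethyl member as the lower.

At B3LYP-D3(BJ)/def2-TZVP the calculation gives 39.9 kcal/mol for the isopropoxy member and 39.2 kcal/mol for the ethyl member: 0.7 kcal/mol apart, and so too close to call.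

From B3LYP-D3(BJ)/def2-SVP to B3LYP-D3(BJ)/def2-TZVP the isopropoxy member's barrier moves by +0.8 kcal/mol and the ethyl member's by +1.6 kcal/mol; with its sign, as the ethyl member's barrier less the isopropoxy member's, the gap reads -1.5 kcal/mol and then -0.7 kcal/mol: a move of 0.8 kcal/mol.

Across 155 counted pairs of 114 reactions in this class, the sizes of the moves have these medians: 1.5 kcal/mol for a barrier, 0.2 kcal/mol for a gap; for eight of ten gaps the move is 0.4 kcal/mol or less; among the 61 pairs with a called gap at B3LYP-D3(BJ)/def2-SVP the order is the same at B3LYP-D3(BJ)/def2-TZVP for 53, the other way round for none and too close to call for 8; the count takes in this pair too.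

When a further pair of the class is taken up, the gap at B3LYP-D3(BJ)/def2-TZVP is usually found within 0.4 kcal/mol of the gap at B3LYP-D3(BJ)/def2-SVP; the barriers themselves move at least twice as far: 1.5 kcal/mol in the median against 0.2 kcal/mol; these numbers are on the change of level alone, not on how true either level is.

This pair's gap moves by 0.8 kcal/mol, beyond the allowance of 0.4 kcal/mol; the pair's order, called at B3LYP-D3(BJ)/def2-SVP, comes too close to call at B3LYP-D3(BJ)/def2-TZVP.

How often such an estimate holds was counted on some computed cases of the class; for further cases it may hold less often.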